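Which bonds change here? Look at the step: `[Au+:5]<-1(<-[C:3](c2ccc(-c3nc(sc3-c3c(C)cccc3)CCC)nc2[NH2:1])#[C:4]1C)<-[P:2](C1CCCCC1)(C1CCCCC1)C1CCCCC1>>[Au:5](<-[P:2](C1CCCCC1)(C1CCCCC1)C1CCCCC1)[C:3]1c2ccc(nc2[NH2+:1][C:4]=1C)-c1c(sc(n1)CCC)-c1ccccc1C`. In the drawing C4-N1 forms, and Au5-C4 breaks. In the starting complex Au5 carries tricyclohexylphosphine. The alkyne C3-C4 sits on the same gold, side-on, and the amine N1 and that alkyne stand on neighbouring carbons of the pyridine ring. What happens here is the attack of an ortho heteroatom on an aryl alkyne bound to gold. The end drawing carries a five-membered ring through C3, C4 and N1, with gold on C3. A neural network potential named OrbMol v2 provided the coordinates and energies. The whole carries one positive charge overall, and the counterion was left out.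

The forecaster saw the drawing, the kind of step, the method and a note on the starting form, and no number. The forecaster took the bulky, strongly donating tricyclohexylphosphine to make the gold moderately electrophilic, and pictured the methyl on C4 and the aryl on C3 polarising the alkyne, with C4 ready to accept the nucleophile. It judged N1 a poor nucleophile, its lone pair spread into the electron-poor pyridine ring and the thiazolyl substituent withdrawing a little more, and it reasoned that the awkward five-membered closure pointed to a substantial barrier. The product was read as the nitrogen-protonated form of an azaindole, a tetrahedral ammonium on an electron-poor ring, with little aromaticity gained in the new ring. The strong gold-carbon bond at C3 and the new sigma bonds seemed to pay back only part of the cost, and the forecaster judged the step mildly uphill. From an uphill step it expected a late saddle point, with C4-N1 well formed and Au5-C4 well stretched as the gold slipped onto C3.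

OrbMol v2 imitates ωB97M-V/def2-TZVPD, and a small network trained at this level on similar steps corrected the electronic energies. Energies come first. Gas-phase electronic energy is meant, counted from the first minimum. The step takes a climb of 19.6 kcal/mol to the saddle point. The barrier belongs to a single starting conformer. The step ends 2.6 kcal/mol below its start, and the calculation also gives a return barrier of 22.2 kcal/mol. Zero-point energy is left out of the electronic energies. On the barrier the forecaster gave 23.0 kcal/mol, which is 3.4 kcal/mol too high. The guess of 8.0 kcal/mol for the end minus the start came out 10.6 kcal/mol too high.

Now the geometry. At the top C4-N1 is 2.28 Å, at the finish 1.51 Å. The guess for C4-N1 at the transition state, 1.85 Å, proved 0.43 Å too short. Au5-C4 passes from 2.27 Å at the outset to 2.84 Å at the top and to 3.06 Å at the finish. The guess of 2.80 Å for Au5-C4 at the transition state lay 0.04 Å too short. At the top Au5-C3 comes to 2.11 Å; it is 2.32 Å at the outset and 2.07 Å at the finish. C3-C4 runs from 1.23 Å at the outset to 1.26 Å at the top and to 1.34 Å at the finish. The angle Au5-C3-C4 reads 113° at the top, against 73° at the outset and 127° at the finish. The angle P2-Au5-C3 is 167° at the top and 180° at the finish. Au5-P2 is 2.30 Å at the outset, 2.30 Å at the top and 2.32 Å at the finish. Only this one step of the cycle was computed.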